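The forecaster's first thought on seeing `CCC/[N:4]=[C:8](\C)[N:2]=[N+:5]=[N-:7]>>CCC[n:4]1[c:8](C)[n:2][n:5][n:7]1` was that the lone pair on N4 should attack the terminal azide nitrogen N7. The step drawn here, read from left to right, is an azide-tetrazole ring closure.

Before anything is estimated, what does the drawing itself settle? On the left, N4 carries the propyl group and is doubly bonded to C8. C8 carries a methyl group and the azide chain, which runs N2, N5, N7. On the right, the same five atoms make up a five-membered ring, with the propyl group on N4 and the methyl group on C8. One bond forms, N4-N7, and none breaks. Everything beyond that has to be inferred, and an inference needs grounds.

What would the closure need before it could begin? The forecaster reasoned that the propyl group stood trans to the azide arm across the double bond, which would leave the lone pair on N4 aimed at the chain. It concluded that no costly isomerization would come first. What would the barrier then be made of? The forecaster argued that the azide would have to bend from nearly linear and that the chain would have to fold. Those costs were expected to arrive before the new ring offered any stabilization. The forecaster judged the height of the barrier from those costs. And where would the saddle point lie? The forecaster reasoned that N4 and N7 started far apart and would end at the distance of a bond in the ring. It concluded that the transition state should sit roughly midway, central on the path, with a length for N4-N7 to match.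

Each of those claims needs a number. Does one saddle point connect the two ends? The calculation locates a transition state with a single imaginary frequency of 278i cm-1, and along the path the bonds change in one stage.

Heights need a stated footing. The level is ωB97M-V/def2-TZVP//B3LYP-D3(BJ)/def2-SVP in the gas phase and the energies are given in electronic energy, unless something else is named; a barrier is counted from the reactant at its lowest located minimum. How high is the climb, and how much does it depend on the method chosen? Keeping the structures of the saddle point and of the minima on both sides as B3LYP-D3(BJ)/def2-SVP gave them, the barrier in electronic energy above the reactant at its lowest located minimum in the gas phase is 14.2 kcal/mol at B3LYP-D3(BJ)/def2-SVP, 15.2 kcal/mol at M06-2X/6-31G(d), 14.3 kcal/mol at PBE0-D3(BJ)/def2-TZVP, 14.6 kcal/mol at ωB97X-D/6-311+G(d,p) and 14.4 kcal/mol at ωB97M-V/def2-TZVP. The blind forecast of 19.0 kcal/mol for the barrier in electronic energy above the reactant at its lowest located minimum at ωB97M-V/def2-TZVP//B3LYP-D3(BJ)/def2-SVP in the gas phase was 4.6 kcal/mol too high.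

Does the surrounding medium move that figure? Going from the gas phase to the SMD (solvation model based on density) continuum model of toluene at B3LYP-D3(BJ)/def2-SVP, in electronic energy, moves the barrier, counted from the reactant at its lowest located minimum, by 1.0 kcal/mol, which counts as about the same. Going from the gas phase to the SMD (solvation model based on density) continuum model of acetonitrile at B3LYP-D3(BJ)/def2-SVP, in electronic energy, lowers the barrier, counted from the reactant at its lowest located minimum, by 1.6 kcal/mol. And how far apart in energy do the two ends of the step lie? The step comes with a reaction energy of -23.4 kcal/mol in electronic energy between the separate, relaxed molecules of the two sides at ωB97M-V/def2-TZVP//B3LYP-D3(BJ)/def2-SVP in the gas phase.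

Now the geometry, where the forming bond is the thing to measure. The finished ring has N4-N7 at 1.35 Å at the product end of the path, and the saddle point has N4-N7 at 2.19 Å at the transition state. The forecast of 2.05 Å for N4-N7 was 0.14 Å too short, which counts as a hit.

A single length leaves open what the other bonds are doing, and placing the saddle point on the path takes a measure that covers all of them. Here is the footing for that measure: charges are IAO charges and bond orders are Wiberg bond orders in the IAO basis, at B3LYP-D3(BJ)/def2-SVP. The atoms being joined are the place to begin. The calculation assigns a charge of -0.34 e on N4 at the reactant end of the path and a charge of -0.26 e on N4 at the transition state. The azide terminus has a charge of -0.13 e on N7 at the reactant end of the path and a charge of -0.08 e on N7 at the transition state. What of the bonds themselves? Across the reacting chain, the transition state has N4-N7 with a bond order of 0.32, C8-N2 with a bond order of 1.11 and N4-C8 with a bond order of 1.75. Beside those stands N5-N7 with a bond order of 2.21. N4-N7 stands at 23% of its change in bond order. The blind forecast that the transition state would be central does not hold: the transition state is early.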